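Start with what hangs on the atoms that react. In `O=[C:8]=[CH:7]Br` the end carbon C7 carries a bromine and a hydrogen, and C8 next to it is the middle carbon of the ketene, with its oxygen attached. In `CC(=[C:6]=[O:5])C(C)C` the middle carbon C6 carries O5 on one side. On the other side it is double-bonded to a carbon that bears a methyl group and an isopropyl group. That carbon and its two groups stand outside the list of bonds that change, and the bromine stays on C7 through the step.

Two bonds form, C7-C6 and C8-O5. C7-C8 drops to a single bond, and C6-O5 drops to a single bond as well. In the drawn product `C/C(=[C:6]1/[O:5][C:8](=O)[C@H:7]1Br)C(C)C`, C6 keeps its double bond to the carbon with the methyl and isopropyl groups, and O5 now links C6 to C8. C8 keeps its own oxygen as a carbonyl group. The product holds a four-membered ring with one oxygen in it. As drawn, from left to right, this step is a [2+2] cycloaddition of two ketenes to a 4-alkylidene beta-lactone (the diketene type).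

From the structures alone, one would expect the two ketenes to meet as a matched polar pair. The forecaster reasoned that C7 would be the electron-rich atom and C6 the electrophilic one. Attack of C7 on C6 should push negative charge onto O5 and positive charge onto C8. The forecaster argued that this charge would then drive the closure of C8-O5. O5 should reach C8 only once C7 had met C6. So C7-C6 should change ahead of C8-O5. The forecaster pictured a path in two stages, with the ring closure as the second stage. The forecaster judged that C7-C6 would have made moderate progress at the transition state, and that transition state should sit in the middle of the path. The forecaster thought that the bromine would make C7 less nucleophilic. Donation from the methyl and isopropyl groups should make C6 less electrophilic. Both effects should raise the barrier. The forecaster guessed a barrier height from these points.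

Now for the calculation. Energies are given in electronic energy at B3LYP-D3(BJ)/def2-SVP in the gas phase, unless something else is named, and a barrier is counted from the complex of the two partners. Bond orders are Wiberg bond orders in the IAO basis.

What I want from a computed path is plain: where the atoms stand and what the energy is there. Two gaps are worth reading here, the one between C7 and C6 and the one between C8 and O5, each with its bond order beside it. On the climb, 25% into the stretch of the path in which the bonds change, the electronic energy at B3LYP-D3(BJ)/def2-SVP in the gas phase stands at 23.1 kcal/mol above the complex of the two partners; C7-C6 is 2.10 Å long (bond order 0.28), C8-O5 is 2.19 Å long (0.14).

Where does the top of the climb lie in that stretch? The transition state comes at 32% of the stretch of the path in which the bonds change. On its place along the path, the blind forecast that the transition state would be central does not hold: judged by how far the bond changes have come, the transition state is early.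

How high is that top? The calculation finds a barrier in electronic energy above the complex of the two partners at B3LYP-D3(BJ)/def2-SVP in the gas phase that comes to 24.2 kcal/mol. Right beside it stands a barrier in electronic energy above the complex of the two partners at ωB97M-V/def2-TZVP//B3LYP-D3(BJ)/def2-SVP in the gas phase that comes to 24.5 kcal/mol. The blind forecast of 26.0 kcal/mol for the barrier in electronic energy above the complex of the two partners at B3LYP-D3(BJ)/def2-SVP in the gas phase lies 1.8 kcal/mol over the calculated value and counts as a hit.

Next comes what a chemist drawing arrows wants to know. Do the two new bonds change together or one after the other? In the optimised structure at the top, C7-C6 is further along than C8-O5 at the transition state. Over the path, C7-C6 reaches half of its change at 36% of the stretch of the path in which the bonds change, and C8-O5 reaches half of its change at 54% of that stretch. On the sequence, the blind forecast that C7-C6 would change before C8-O5 along the path holds: along the path C8-O5 lags behind C7-C6. The forecast that the path would run in two stages does not hold: along the path the bonds change in one stage.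

The same pair of gaps is what to read further along, now on the far side of the top. 74% into the stretch of the path in which the bonds change, the electronic energy at B3LYP-D3(BJ)/def2-SVP in the gas phase stands at 3.3 kcal/mol below the complex of the two partners; C7-C6 is 1.58 Å long (bond order 0.93), C8-O5 is 1.53 Å long (0.81). The point at 74% of that stretch is not the path's end: its energy stands 26.4 kcal/mol above the minimum at the product end of the path. The path as a whole has a reaction energy in electronic energy between the minima at the two ends of the path at B3LYP-D3(BJ)/def2-SVP in the gas phase that comes to -29.7 kcal/mol.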